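The fluorine of `F[C:8]1=[CH:4][CH2:11][CH2:7][CH:5]=[CH:1]1` stands on C8, and the ring of this molecule has six atoms. C11 and C7 are bonded to each other, and each carries a hydrogen that will be transferred: H11 on C11 and H7 on C7. Neither of these two carbons bears the fluorine; C11 is joined to C4, and C4 is joined to C8. In `N#C/[CH:12]=[CH:9]/C#N` the alkene carbons C12 and C9 each carry one cyano group and one hydrogen.

Drawn in full, the change is `F[C:8]1=[CH:4][CH2:11][CH2:7][CH:5]=[CH:1]1.N#C/[CH:12]=[CH:9]/C#N>>F[c:8]1[cH:4][cH:11][cH:7][cH:5][cH:1]1.N#C[CH2:12][CH2:9]C#N`.

As drawn, from left to right, this step is a transfer of two hydrogens from a dihydroarene to an alkene, drawn as one step.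

H11-C11 and C7-H7 break, while H11-C12 and H7-C9 form. C12-C9 drops to a single bond. The ring ends as the ring of `Fc1ccccc1`, and the alkene ends as `N#CCCC#N`.

How high does the saddle point of this transfer lie, and where do the products lie against the reactants? And what do these two numbers come to at each level of theory? The saddle point and the minima on both sides were optimised at B3LYP-D3(BJ)/def2-SVP, and every other level here is a single point on those geometries. Unless something else is named, an energy here is an electronic energy at B3LYP-D3(BJ)/def2-SVP in the gas phase, and a barrier is counted from the separated molecules. For the transfer of H11 and H7, the calculation arrives at a barrier of 19.3 kcal/mol in electronic energy above the separated molecules at B3LYP-D3(BJ)/def2-SVP in the gas phase. The step as a whole comes with a reaction energy in electronic energy between the separate, relaxed molecules of the two sides at B3LYP-D3(BJ)/def2-SVP in the gas phase that comes to -38.5 kcal/mol.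

Which barrier belongs to PBE0-D3(BJ)/def2-TZVP? On the same geometries, the transfer shows a barrier of 18.5 kcal/mol in electronic energy above the separated molecules at PBE0-D3(BJ)/def2-TZVP//B3LYP-D3(BJ)/def2-SVP in the gas phase. Going from B3LYP-D3(BJ)/def2-SVP to PBE0-D3(BJ)/def2-TZVP//B3LYP-D3(BJ)/def2-SVP, in electronic energy in the gas phase, moves the barrier, counted from the separated molecules, by 0.8 kcal/mol, which counts as about the same. For the whole step there is a reaction energy in electronic energy between the separate, relaxed molecules of the two sides at PBE0-D3(BJ)/def2-TZVP//B3LYP-D3(BJ)/def2-SVP in the gas phase that comes to -39.4 kcal/mol.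

Which barrier belongs to ωB97X-D/def2-SVP, a level that shares its basis set with the optimisation? Here the transfer has a barrier of 23.9 kcal/mol in electronic energy above the separated molecules at ωB97X-D/def2-SVP//B3LYP-D3(BJ)/def2-SVP in the gas phase. Going from B3LYP-D3(BJ)/def2-SVP to ωB97X-D/def2-SVP//B3LYP-D3(BJ)/def2-SVP, in electronic energy in the gas phase, raises the barrier, counted from the separated molecules, by 4.6 kcal/mol. The step from reactants to products carries a reaction energy in electronic energy between the separate, relaxed molecules of the two sides at ωB97X-D/def2-SVP//B3LYP-D3(BJ)/def2-SVP in the gas phase that comes to -39.9 kcal/mol.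

One level remains: how high is the barrier at ωB97X-D/def2-TZVP, one basis set on from the preceding level? The calculation now comes to a barrier of 27.1 kcal/mol in electronic energy above the separated molecules at ωB97X-D/def2-TZVP//B3LYP-D3(BJ)/def2-SVP in the gas phase. The whole step has a reaction energy in electronic energy between the separate, relaxed molecules of the two sides at ωB97X-D/def2-TZVP//B3LYP-D3(BJ)/def2-SVP in the gas phase that comes to -39.5 kcal/mol. Going from B3LYP-D3(BJ)/def2-SVP to ωB97X-D/def2-TZVP//B3LYP-D3(BJ)/def2-SVP, in electronic energy in the gas phase, raises the barrier, counted from the separated molecules, by 7.8 kcal/mol.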